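`O=c1o[cH:7][cH:8][cH:2][cH:9]1.CC(C)/[CH:3]=[CH:1]/C>>CC(C)[C@@H:3]1[C@H:9]2C(=O)O[C@H:7]([CH:8]=[CH:2]2)[C@H:1]1C`

`O=c1o[cH:7][cH:8][cH:2][cH:9]1.C/[CH:3]=[CH:1]/C>>C[C@@H:3]1[C@H:9]2C(=O)O[C@H:7]([CH:8]=[CH:2]2)[C@H:1]1C`

The two reactions drawn here belong to one class: read from left to right, each is a Diels-Alder reaction of a 2-pyrone with an alkene.

One change separates the two: the isopropyl member has an isopropyl group on C3, the methyl member a methyl group on that same atom. Everything else in the drawings is shared. One partner in both is the pyrone, a six-membered ring of five carbons and one oxygen, with the carbonyl carbon beside the ring oxygen; the diene runs C7, C8, C2, C9, with C7 bonded to the ring oxygen and C9 to the carbonyl carbon. The other partner is an open-chain alkene drawn trans, with the double bond C3-C1 and a methyl group on C1 in both members. C3 is itself a reacting atom: the changed group sits directly on an atom that gains a bond. Two bonds form, C9-C3 and C7-C1, and no bond breaks. C3-C1 drops to a single bond, as do C9-C2 and C8-C7, while C2-C8 rises to a double bond. Each product is a bridged bicyclic lactone: a new six-membered carbon ring C3, C9, C2, C8, C7, C1, spanned between C9 and C7 by the intact ester link of carbonyl carbon and oxygen.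

A barrier means, for both members, the height above the separated molecules; both kinds of energy rest on the geometries computed at B3LYP-D3(BJ)/def2-SVP, and the harmonic frequencies are computed there too; a gap is called only where it is larger than 1.0 kcal/mol; the level B3LYP-D3(BJ)/def2-SVP and the gas phase apply to every barrier here; for the free energies every molecule counts as an ideal gas at 1 atm and 298.15 K; from two separated molecules a barrier in free energy also counts the free motion that is lost when the two move as one at the saddle point, which the electronic energy leaves out. In electronic energy, the isopropyl member has a barrier of 18.3 kcal/mol and the methyl member one of 17.9 kcal/mol, a gap of 0.4 kcal/mol: too close to call. In free energy the barrier is 33.8 kcal/mol for the isopropyl member and 32.6 kcal/mol for the methyl member: the two lie 1.2 kcal/mol apart, and the methyl member has the lower barrier. With the change of the kind of energy the isopropyl member's barrier moves by +15.5 kcal/mol and the methyl member's by +14.7 kcal/mol; the gap between the two, counted as the methyl member's barrier less the isopropyl member's, changes from -0.4 kcal/mol to -1.2 kcal/mol, by 0.8 kcal/mol. With 178 pairs of 125 reactions of this class counted, barriers move by 15.0 kcal/mol in the median, gaps by 0.4 kcal/mol, each taken without its sign; in eight of ten pairs the gap moves by 0.7 kcal/mol at most; 128 of the pairs have a gap that is called in electronic energy: in free energy the order is kept in 116 of these, turned round in 1 and too close to call in 11; this pair is among those counted. As for a further pair of this class, the gap in free energy is usually found within 0.7 kcal/mol of the gap in electronic energy; a barrier by itself moves by 15.0 kcal/mol in the median, at least twice as far as a gap (0.4 kcal/mol); the 0.7 kcal/mol comes from the spread of the gaps' moves and says nothing of the error of the harmonic treatment. For this pair the gap's move is 0.8 kcal/mol: beyond the 0.7 kcal/mol that covers eight cases of ten; too close to call in electronic energy, the pair's order is called in free energy: the methyl member has the lower barrier.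

How often such an estimate holds was counted on some computed cases of the class; for further cases it may hold less often.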